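`C[BH-:5](C)[N+:9](C1OCCO1)=[C:6](C)C`

The bond to be made is H5-C6 and the bond to be broken is B5-H5, in the reaction `C[BH-:5](C)[N+:9](C1OCCO1)=[C:6](C)C>>C[B:5](C)[N:9](C1OCCO1)[CH:6](C)C`. As drawn, from left to right, this step is a hydride shift from boron to carbon in the Lewis adduct of a borane and an imine. The step starts from the Lewis adduct of the borane and the imine, and the B-N bond stays; the saddle point and the path are computed here for that adduct alone, in the gas phase.

Read from the drawing, B5 carries two methyl groups, H5 and N9, and bears the formal negative charge. N9 bears the formal positive charge and is drawn double to C6, which carries two methyl groups. The remaining substituent on nitrogen is a five-membered ring with two oxygen atoms. B5 and C6 are both bonded to N9, so H5 moves between two neighbours of the same nitrogen. In the product, B5 has three substituents and no formal charge, N9 has no formal charge either, and C6-N9 drops to a single bond.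

Several matters stay open in the drawing. How long are the two bonds to H5 at the transition state, and how far has each come? What is the state of the two bonds to nitrogen at that point? What charge do H5 and C6 carry there? How high is the barrier, and where does the step end?

The calculation begins with B5-H5 measuring 1.23 Å at the reactant end of the path. The optimised saddle point has lengths of 1.95 Å for H5-C6 and 1.27 Å for B5-H5 at the transition state, and the path closes with H5-C6 measuring 1.10 Å at the product end of the path. As for progress, charges are IAO charges and bond orders are Wiberg bond orders in the IAO basis, at B3LYP-D3(BJ)/def2-SVP. H5-C6 stands at 11% of its change in bond order at the transition state, and B5-H5 stands at 17% of its change in bond order. On average the two forming and breaking bonds stand at 14% of their change in bond order, with a synchronicity of 0.77 at the transition state. The two bonds to nitrogen stand at a bond order of 1.40 for C6-N9 at the transition state and a bond order of 0.63 for B5-N9. This is an early transition state, and the path runs in one stage.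

The charges are best read in pairs. The migrating hydrogen appears as H5 with a charge of -0.07 e at the reactant end of the path and then as H5 with a charge of -0.02 e at the transition state. The carbon end appears as C6 with a charge of 0.24 e at the reactant end of the path and then as C6 with a charge of 0.32 e at the transition state.

That leaves the energies. The setting, unless another is named: electronic energy, ωB97X-D/def2-TZVP//B3LYP-D3(BJ)/def2-SVP, the gas phase, with a barrier measured from the reactant at its lowest located minimum. The climb to the saddle point comes out as a barrier of 19.0 kcal/mol in electronic energy above the reactant at its lowest located minimum at ωB97X-D/def2-TZVP//B3LYP-D3(BJ)/def2-SVP in the gas phase. For the whole step, the calculation arrives at a reaction energy that comes to -36.6 kcal/mol in electronic energy between the reactant and the product, each at its lowest located minimum at ωB97X-D/def2-TZVP//B3LYP-D3(BJ)/def2-SVP in the gas phase.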